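`C/[N:7]=[N+:5](\C)[N-:2]c1cccc(F)c1.FC(F)(F)[C:3]#[CH:6]`

Study notes, one change in a cycloaddition pair. The nitrogen chain is the same molecule in both reactions, `C/[N:7]=[N+:5](\C)[N-:2]c1cccc(F)c1`: a fluorophenyl ring on N2, which is drawn with the minus charge, a methyl on the central N5, drawn with the plus charge, and a methyl on N7 at the other end. The partner is a terminal alkyne, and its hydrogen-bearing end is C6. Two bonds form, N7-C6 and N2-C3, and a five-membered ring closes. What changes is the group on C3: trifluoromethyl in `[CH:6]#[C:3]C(F)(F)F`, methyl in `C#CC`. That group stands directly on an atom that gains a bond, and in the product it sits right beside the aryl-bearing N2.

The forecaster pictured an electron-rich dipole that would react chiefly through its filled orbital and the empty orbital of the alkyne. It reasoned that the barrier would fall as the alkyne grew more electron-poor. Methyl should act as a weak donor and leave its alkyne fairly unreactive. The trifluoromethyl group should pull the empty orbital down and strengthen the bond to the nucleophilic nitrogen end. The forecaster expected two penalties to trim that gain. One would come from putting the nucleophilic nitrogen on the substituted carbon. The other would come from the trifluoromethyl group sitting next to the aryl-bearing nitrogen. The forecaster concluded that the orbital effect would outweigh both and give the trifluoromethyl member the lower barrier.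

What follows is electronic energy at ωB97M-V/def2-TZVP on geometries from B3LYP-D3(BJ)/def2-SVP in the gas phase wherever nothing else is named, with each barrier counted from the separated molecules. The blind forecast that the trifluoromethyl member would have the lower barrier holds: the barrier in electronic energy above the separated molecules at ωB97M-V/def2-TZVP//B3LYP-D3(BJ)/def2-SVP in the gas phase for the trifluoromethyl member, 8.9 kcal/mol, is lower than that for the methyl member, 16.3 kcal/mol. Now the size of the gap. The blind forecast of 3.0 kcal/mol for the gap by which the trifluoromethyl member would lie below the other, both barriers taken in electronic energy above the separated molecules at ωB97M-V/def2-TZVP//B3LYP-D3(BJ)/def2-SVP in the gas phase, came out 4.4 kcal/mol too small. In the calculation, the barrier in electronic energy above the separated molecules at ωB97M-V/def2-TZVP//B3LYP-D3(BJ)/def2-SVP in the gas phase of the methyl member lies 7.4 kcal/mol above that of the trifluoromethyl member.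

On to the transition states. The group stands on C3. The bond to look at next is N2-C3, the new bond at that carbon. The optimised structures have it this way: N2-C3 at the transition state of the trifluoromethyl member, 2.34 Å, is longer than that bond at the transition state of the methyl member, 2.24 Å. Bond orders are Wiberg bond orders in the IAO basis, at B3LYP-D3(BJ)/def2-SVP. Counted that way, the share of its change in bond order that N2-C3 has made at the transition state of the trifluoromethyl member, 23%, is smaller than that at the transition state of the methyl member, 31%. At the other end of the alkyne sits C6, which carries its hydrogen, and the bond to ask about there is N7-C6. The two members are about the same in the N7-C6 distance and the share of its change in bond order that N7-C6 has made, all at the transition state. Each member can also be read on its own, with the two new bonds side by side: N7-C6 at the transition state of the trifluoromethyl member, 2.00 Å, is shorter than N2-C3, 2.34 Å, and N2-C3 at the transition state of the methyl member, 2.24 Å, is longer than N7-C6, 2.01 Å. The transition state is early in both members.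

Both members end at the ring, `C[N:7]1[CH:6]=[C:3](C(F)(F)F)[N:2](c2cccc(F)c2)[N:5]1C` for trifluoromethyl and `C[C:3]1=[CH:6][N:7](C)[N:5](C)[N:2]1c1cccc(F)c1` for methyl, with C3 and C6 joined by a double bond. The reaction energy in electronic energy between the separate, relaxed molecules of the two sides at ωB97M-V/def2-TZVP//B3LYP-D3(BJ)/def2-SVP in the gas phase for the trifluoromethyl member, -69.6 kcal/mol, is lower than that for the methyl member, -63.9 kcal/mol. A second pair of barriers comes from the calculation: the barrier in electronic energy above the separated molecules at B3LYP-D3(BJ)/def2-SVP in the gas phase for the methyl member, 11.7 kcal/mol, is higher than that for the trifluoromethyl member, 4.1 kcal/mol.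

Does the barrier go along with the N2-C3 distance at the transition state here?

In this pair the lower barrier in electronic energy above the separated molecules at ωB97M-V/def2-TZVP//B3LYP-D3(BJ)/def2-SVP in the gas phase goes with the longer N2-C3 distance at the transition state.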